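On seeing the structures the forecaster thought of the fluorine. Here is the step as drawn: `C[N:4](C)Cc1ccoc1.C[CH2:3][F:5]>>C[N+:4](C)(Cc1ccoc1)[CH2:3]C.[F-:5]`. The step drawn here, read from left to right, is a Menshutkin reaction (an amine with an alkyl halide). Partner A is `C[N:4](C)Cc1ccoc1`, which bears N4, and partner B is `C[CH2:3][F:5]`, which bears C3 and F5.

Read the drawing atom by atom. N4 carries two methyl groups and a methylene group that leads to the furan ring. C3 is the methylene carbon of the ethyl group, with a methyl group on one side and F5 on the other. On the right of the arrow, N4 bears four carbon groups and a positive charge, and F5 stands alone as fluoride with a negative charge. The furan ring is drawn the same on both sides. Two things must change: the new bond N4-C3 forms and C3-F5 breaks.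

The forecaster judged fluoride a poor leaving group, because the carbon-fluorine bond was thought to be strong and short. The forecaster reasoned that the nitrogen would have to push far along the path before the fluoride could go. It reasoned that this would raise the barrier and make the transition state late. The forecaster thought the methylene spacer would keep the furan ring from conjugating with the nitrogen lone pair. It judged the amine a reasonably good nucleophile. The forecaster expected attack from the back side of the primary carbon to meet little resistance. The forecaster thought the extra methyl group would add a small cost. It assumed that the polar medium would help the charged product more than the partly ionic transition state. The forecaster pictured the carbon-fluorine bond stretched well past its normal length. It expected the forming nitrogen-carbon bond to be fairly short by then. The forecaster guessed a single value for the barrier above the complex of the two partners.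

Now to the calculation, with geometry ahead of the energies. Partner B starts out with C3-F5 measuring 1.42 Å at the reactant end of the path. The optimised structure at the top of the path has C3-F5 measuring 1.93 Å at the transition state. The forecast of 1.95 Å for C3-F5 is 0.02 Å longer than the calculated value and counts as a hit. The nitrogen side comes up next, and the same geometry holds N4-C3 measuring 2.14 Å. The forecast of 2.00 Å for N4-C3 is 0.14 Å shorter than the calculated value and counts as a hit. For scale, the path ends with N4-C3 measuring 1.53 Å at the product end of the path.

The motion across the top of the path is one vibration, with a single imaginary frequency of 500i cm-1. N4-C3 makes up 46% of the stretching of the two forming and breaking bonds in the imaginary mode. C3-F5 makes up 54% of the stretching of the two forming and breaking bonds in the imaginary mode.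

Two pairs of orbitals can be set against each other. Partner A brings the HOMO of partner A at -6.0 eV at B3LYP-D3(BJ)/ma-def2-SVP (with p functions on hydrogen) and the LUMO of partner A at -0.2 eV at B3LYP-D3(BJ)/ma-def2-SVP (with p functions on hydrogen). Partner B brings the HOMO of partner B at -9.2 eV at B3LYP-D3(BJ)/ma-def2-SVP (with p functions on hydrogen) and the LUMO of partner B at 0.5 eV at B3LYP-D3(BJ)/ma-def2-SVP (with p functions on hydrogen). The gap from the HOMO of partner A to the LUMO of partner B at B3LYP-D3(BJ)/ma-def2-SVP (with p functions on hydrogen), 6.4 eV, is smaller than the gap from the HOMO of partner B to the LUMO of partner A at B3LYP-D3(BJ)/ma-def2-SVP (with p functions on hydrogen), 9.0 eV.

The energies need a stated footing. The level is M06-2X/def2-TZVP//B3LYP-D3(BJ)/ma-def2-SVP (with p functions on hydrogen) in a conductor-like polarizable continuum model of acetonitrile and the energies are given in electronic energy, unless something else is named; a barrier is counted from the complex of the two partners; the geometries were optimised in that medium too. The next question is what it costs to bend the two partners into shape for the crossing. The electronic distortion energy of partner B at B3LYP-D3(BJ)/ma-def2-SVP (with p functions on hydrogen) in a conductor-like polarizable continuum model of acetonitrile, 34.7 kcal/mol, is larger than that of partner A, 0.8 kcal/mol. The 0.8 kcal/mol of electronic energy to distort partner A, the 34.7 kcal/mol of electronic energy to distort partner B and the electronic interaction energy of -16.5 kcal/mol between them add up to the barrier of 19.0 kcal/mol in electronic energy above the separated molecules at B3LYP-D3(BJ)/ma-def2-SVP (with p functions on hydrogen) in a conductor-like polarizable continuum model of acetonitrile.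

Then comes the height of the climb itself. The main figure for this step is a barrier in electronic energy above the complex of the two partners at M06-2X/def2-TZVP//B3LYP-D3(BJ)/ma-def2-SVP (with p functions on hydrogen) in a conductor-like polarizable continuum model of acetonitrile that comes to 29.6 kcal/mol. The blind forecast of 30.0 kcal/mol for the barrier in electronic energy above the complex of the two partners at M06-2X/def2-TZVP//B3LYP-D3(BJ)/ma-def2-SVP (with p functions on hydrogen) in a conductor-like polarizable continuum model of acetonitrile lies 0.4 kcal/mol over the calculated value and counts as a hit. The two ends of the path are joined by a reaction energy in electronic energy between the minima at the two ends of the path at M06-2X/def2-TZVP//B3LYP-D3(BJ)/ma-def2-SVP (with p functions on hydrogen) in a conductor-like polarizable continuum model of acetonitrile that comes to -3.3 kcal/mol, and along the path the bonds change in one stage.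

What remains is the look of the transition state, and for that the bonds need a common yardstick. Here by bond order is meant the Wiberg bond order in the IAO basis, at B3LYP-D3(BJ)/ma-def2-SVP (with p functions on hydrogen). The structure carries N4-C3 with a bond order of 0.38 at the transition state and C3-F5 with a bond order of 0.36. N4-C3 has covered 41% of the way to its product bond order, and C3-F5 has covered 58% of the way to its product bond order. The two forming and breaking bonds have made 50% of their change in bond order on average. The blind forecast that the transition state would be late does not hold: this is a central transition state.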